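In `CC[N:7]=[N+:2]=[N-:9].CCS(=O)(=O)[C:8]#[N:3]>>CCS(=O)(=O)[c:8]1[n:7](CC)[n:2][n:9][n:3]1`, an ethyl group sits on N7 of the azide and an ethylsulfonyl group on C8 of the cyano compound. As drawn, from left to right, this step is a 1,3-dipolar cycloaddition of an organic azide to a cyano group. The left side holds two molecules. Ethyl azide is an open chain of three nitrogens, N7, N2 and N9, with a formal positive charge on the central N2 and a formal negative charge on the outer N9. Ethanesulfonyl cyanide is a sulfone whose cyano carbon C8 is triple-bonded to N3, a nitrogen that carries no group. The right side holds one molecule, a neutral tetrazole, whose five-membered ring consists of C8, N7, N2, N9 and N3. Two bonds are new on this side. N7-C8 forms between the substituted end of the azide chain and the cyano carbon. N9-N3 forms between the outer, formally negative nitrogen and the cyano nitrogen. The C8-N3 triple bond of the left side is gone, and those two atoms are joined by a ring bond on the right. N7-N2 and N2-N9, double bonds in the azide, are likewise ring bonds on the right. The formal charges on N2 and N9 are gone on the product side. C8 is the sole ring carbon, and N7 is the sole ring nitrogen that bears a substituent. In this class two molecules become one; the two reaction energies told here are taken between the separate, relaxed molecules of the two sides, as the product side's energy less the reactant side's; a single level serves throughout, B3LYP-D3(BJ)/def2-SVP in the gas phase, for geometries and harmonic frequencies too. For this step the calculation gives a reaction energy of -45.6 kcal/mol in electronic energy and of -41.2 kcal/mol with zero-point energy: its correction is +4.4 kcal/mol. The correction is a change in zero-point energy, the energy that every vibration keeps even at absolute zero: two molecules end as one, so free motion has turned into further vibrations, and the product side holds more zero-point energy. Whatever the class, over 30,156 computed steps in which two molecules become one, the largest with 28 non-hydrogen atoms, the median of the corrections is +4.5 kcal/mol and four in five fall between +3.4 kcal/mol and +5.6 kcal/mol; without a class to go by, the rule by the count of molecules gives the estimate: the electronic reaction energy plus 4.5 kcal/mol, with a margin of 1.1 kcal/mol. That margin comes from the classes counted, most of them cycloadditions, and holds less often outside them. In this class by itself 31 steps are counted: a median correction of +4.0 kcal/mol, with four in five from +3.8 kcal/mol to +4.3 kcal/mol; this step's own correction lies over that range. With the class known, add 4.0 kcal/mol to a further step's electronic reaction energy to get the one with zero-point energy, with a margin of 0.3 kcal/mol, and at least four in five of the counted corrections lie that near the median; what the margin covers is the correction's spread, not the error of a reaction energy. This step by the count of molecules: -41.1 kcal/mol, against -41.2 kcal/mol from the calculation, a gap of 0.1 kcal/mol, inside the count's margin of 1.1 kcal/mol. The class's rule yields -45.6 kcal/mol plus 4.0 kcal/mol, that is -41.6 kcal/mol, and leaves 0.4 kcal/mol to the computed -41.2 kcal/mol: outside the class's margin of 0.3 kcal/mol; the nearer estimate is the one by the count of molecules.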